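Two molecules meet here, and their substituents can be read straight from the drawings. The diene `C[C:6]1=[CH:2][CH:7]=[CH:4]C1` is a five-membered ring. Its end C6 carries the methyl group, its other end C4 carries a hydrogen, and a ring methylene links these two ends. C2 and C7 complete the ring on the other side. The aldehyde `FC(F)C[CH:5]=[O:3]` has its reacting double bond between C5 and O3. C5 carries a hydrogen and the difluoroethyl chain, whose methylene sits on C5 and whose two fluorine atoms sit on the outer carbon.

The aldehyde can meet the diene in two orientations. In the ortho orientation, drawn here for the endo case as `C[C:6]1=[CH:2][CH:7]=[CH:4]C1.FC(F)C[CH:5]=[O:3]>>C[C@:6]12C[C@H:4]([CH:7]=[CH:2]1)[O:3][C@@H:5]2CC(F)F`, C6-C5 forms and C4-O3 forms: the aldehyde carbon goes to the methyl-bearing end of the diene. In the meta orientation, drawn here for the exo case as `C[C:6]1=[CH:2][CH:7]=[CH:4]C1.FC(F)C[CH:5]=[O:3]>>C[C@:6]12C[C@H:4]([CH:7]=[CH:2]1)[C@@H:5](CC(F)F)[O:3]2`, C4-C5 forms and C6-O3 forms: the aldehyde oxygen goes to that end. Each orientation has an endo and an exo form, with the same bonds under a different name. This gives four paths: endo ortho, exo ortho, exo meta and endo meta. On all four, C5-O3 drops to a single bond, C2-C7 rises to a double bond, and C6-C2 and C4-C7 drop to single bonds. The ring methylene ends up as a one-atom bridge between C6 and C4. At each transition state the reacting atoms form a ring of six atoms.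

Three questions are open. How far have the new bonds come at each transition state? What barrier does each path have? Which features of the transition states differ between the paths?

Bond orders are Wiberg bond orders in the IAO basis and charges are IAO charges, at B3LYP-D3(BJ)/def2-SVP. For the ortho pair, on average the two forming bonds stand at 46% of their change in bond order at the transition state of the endo ortho path, and on average the two forming bonds stand at 45% of their change in bond order at the transition state of the exo ortho path. For the meta pair, on average the two forming bonds stand at 42% of their change in bond order at the transition state of the exo meta path, and on average the two forming bonds stand at 42% of their change in bond order at the transition state of the endo meta path.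

The barriers come next. Unless something else is named, an energy here is an electronic energy at ωB97M-V/def2-TZVP on geometries from B3LYP-D3(BJ)/def2-SVP in the gas phase and a barrier is counted from the separated molecules. Side by side in the calculation, the four paths stand in rising order of the barrier in electronic energy above the separated molecules at ωB97M-V/def2-TZVP//B3LYP-D3(BJ)/def2-SVP in the gas phase: the endo meta path, 14.5 kcal/mol; the exo meta path, 16.0 kcal/mol; the endo ortho path, 18.9 kcal/mol; the exo ortho path, 20.1 kcal/mol. Between the two meta forms, the endo meta path is favoured over the exo meta path, of the paths computed. In the computed energies, the barrier in electronic energy above the separated molecules at ωB97M-V/def2-TZVP//B3LYP-D3(BJ)/def2-SVP in the gas phase of the endo meta path lies 1.5 kcal/mol below that of the exo meta path. Set against the ortho orientation of the same endo name, the barrier in electronic energy above the separated molecules at ωB97M-V/def2-TZVP//B3LYP-D3(BJ)/def2-SVP in the gas phase of the endo meta path lies 4.4 kcal/mol below that of the endo ortho path.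

How evenly do the two new bonds progress at the saddle points? In rising order of the synchronicity at the transition state: the exo meta path, 0.71, and the endo meta path, 0.74, about the same; the endo ortho path, 0.81, and the exo ortho path, 0.85, about the same. Which of the two new bonds has come further? At the transition state of the endo ortho path, C6-C5 is further along than C4-O3. For the meta orientation, C4-C5 is further along than C6-O3 at the transition state of the exo meta path, and C4-C5 is further along than C6-O3 at the transition state of the endo meta path. Where on the path do these structures lie? The transition state is central in all four paths.

What charges do the two ends of the diene carry at these structures? The optimised saddle point has a charge of 0.01 e on C6 at the transition state of the endo ortho path and a charge of 0.01 e on C4. The same two atoms in the other orientation show a charge of 0.16 e on C6 at the transition state of the endo meta path and a charge of -0.14 e on C4. The aldehyde atoms show a charge of 0.14 e on C5 at the transition state of the endo ortho path and a charge of -0.49 e on O3. Their counterparts show a charge of 0.16 e on C5 at the transition state of the endo meta path and a charge of -0.50 e on O3.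

The products remain. The ortho product `C[C@@:6]12[CH:2]=[CH:7][C@@H:4](C1)[O:3][C@@H:5]2CC(F)F` has C5 on the methyl-bearing carbon, and the meta product `C[C@@:6]12[CH:2]=[CH:7][C@@H:4](C1)[C@@H:5](CC(F)F)[O:3]2` has O3 there. For the four products the calculation gives, in rising order of the reaction energy in electronic energy between the separate, relaxed molecules of the two sides at ωB97M-V/def2-TZVP//B3LYP-D3(BJ)/def2-SVP in the gas phase: the endo meta path, -16.8 kcal/mol, and the exo meta path, -16.4 kcal/mol, about the same; the endo ortho path, -14.6 kcal/mol, and the exo ortho path, -13.9 kcal/mol, about the same. Does the reaction energy go along with the barrier here?

Among the four paths, in every pair that differs in both, the lower barrier in electronic energy above the separated molecules at ωB97M-V/def2-TZVP//B3LYP-D3(BJ)/def2-SVP in the gas phase goes with the lower reaction energy between the separate, relaxed molecules of the two sides; in two further pairs the barrier differs though the reaction energy does not.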